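`C[C:1](=O)[C@@H:7](C)[C:9](N)=[O:5]`

C7 bears an acetyl group, a methyl group, one hydrogen and the amide carbon C9 in the reaction as drawn: `C[C:1](=O)[C@@H:7](C)[C:9](N)=[O:5]>>C[C:1](=O)[O:5]/[C:9](N)=[CH:7]\C`.

By its class are meant the steps of two public data sets, computed anew, that share its pattern of bonds formed, broken and changed in order between the same elements.

The reactant is a beta-keto amide with one methyl group on the carbon between its two carbonyl groups. That carbon, C7, is a stereocentre as drawn. C1 is the ketone carbon: it carries its own methyl group, its doubly bonded oxygen and the bond to C7. C9 is the amide carbon: it carries an unsubstituted amino group, the doubly bonded oxygen O5 and the bond to C7. The path from C1 to O5 in the reactant runs through C7 and C9, and these four atoms are the reacting set.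

Four bonds change in this one step. C7-C1 breaks and C1-O5 forms, so the acetyl group is taken off carbon C7 and ends up on oxygen O5. C7-C9 rises to a double bond and C9-O5 drops to a single bond. At the saddle point, C1, C7, C9 and O5 form a ring of four atoms.

The product is an enol acetate. Its new carbon-carbon double bond joins C7 and C9, so C7 is no longer a stereocentre and bears just its methyl group and hydrogen, while C9 bears the amino group and the acetate oxygen O5. No hydrogen changes place, and the amino group and both methyl groups keep all their bonds. One molecule goes in and one comes out, an isomer of the reactant.

Geometries from B3LYP-D3(BJ)/def2-SVP; on them electronic energies in the gas phase, barriers from the minimum at the reactant end of the path.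

This step's barrier is 60.3 kcal/mol at M06-2X/def2-TZVP and 60.5 kcal/mol at ωB97M-V/def2-TZVP: it moves by +0.2 kcal/mol.

Its class, 241 steps computed alike, has a median of -0.4 kcal/mol for that change, with eight of ten from -1.3 kcal/mol to +0.7 kcal/mol: this step lies inside that span.

The class's median move, -0.4 kcal/mol, is small: what counts on a next step of this class computed alike is the allowance: the barrier at M06-2X/def2-TZVP with the median added came within 1.1 kcal/mol of the barrier at ωB97M-V/def2-TZVP in eight of ten or more of these steps.

For this step the sum is 59.9 kcal/mol and the barrier at ωB97M-V/def2-TZVP 60.5 kcal/mol: 0.6 kcal/mol apart, within the allowance; without the median added the miss is 0.2 kcal/mol; this step is itself among the 241 steps counted.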